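Start with the ring in which the bonds change at the saddle point, and read it from the reaction as drawn: `FC(F)(F)[C:7]([CH:2]=[CH2:8])=[O:9].C1C[CH:4]=[CH:3]O1>>FC(F)(F)[C:7]1=[CH:2][CH2:8][C@@H:3]2OCC[C@@H:4]2[O:9]1`. Which atoms belong to that ring? At the transition state the reacting atoms form a ring of six: O9, C7, C2, C8, C3 and C4, and the shape is endo.

Where do these atoms come from? You find four of them in `[CH2:8]=[CH:2][C:7](=[O:9])C(F)(F)F`: O9 is double-bonded to C7, C7 is joined to C2, and C2 is double-bonded to the methylene end C8. That gives you a chain of four atoms with a double bond at each end. The other two atoms, C3 and C4, are the double-bonded carbons of `[CH:4]1=[CH:3]OCC1`. That molecule has a five-membered ring, in which C3 carries the ring oxygen and C4 carries a ring methylene.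

Now join the ends of the chain to the two carbons. What forms? Two bonds: C8-C3 and O9-C4. What happens to the double bonds you started with? C7-O9 drops to a single bond, C8-C2 drops to a single bond, and C3-C4 drops to a single bond. Meanwhile C2-C7 rises to a double bond, the one double bond left in the product.

And what do you get? The product is `FC(F)(F)[C:7]1=[CH:2][CH2:8][C@@H:3]2OCC[C@@H:4]2[O:9]1`, with a new six-membered ring that holds O9. This ring shares C3 and C4 with the five-membered ring, so each of these two carbons ends up bonded to an oxygen and to one hydrogen.

Each number in a solvent rests on single points at the gas-phase geometries, in electronic energy at B3LYP-D3(BJ)/def2-SVP, and is set against the gas phase; the barrier is counted from the complex of the two partners; up to 0.5 kcal/mol counts as about the same.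

The calculation finds a barrier of 19.6 kcal/mol in the gas phase.

The trifluoromethyl group stands on C7 in the reactant and in the product.

In acetonitrile the conductor-like model lowers the barrier by 1.0 kcal/mol and SMD lowers it by 1.2 kcal/mol.

In toluene the conductor-like model lowers the barrier by 0.5 kcal/mol and SMD lowers it by 0.6 kcal/mol: the first counts as about the same as in the gas phase.

In the conductor-like model the barrier comes out about the same in acetonitrile and in toluene: 0.5 kcal/mol apart.

The charges are IAO charges.

The labelled atoms are O9 and C7 of the carbonyl group, C2 and C8 of the carbon-carbon double bond beside it, and C3 and C4 of the double bond in the five-membered ring; at them C8-C3 and O9-C4 form, C7-O9, C8-C2 and C3-C4 drop to single bonds, and C2-C7 rises to a double bond.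

The labelled atoms bear 0.16 e less charge, whatever its sign, at the transition state than at the reactant end of the path.

Of every 100 steps computed alike whose labelled atoms bear over 0.10 e less charge, signs aside, at the transition state, acetonitrile in the conductor-like model lowers the barrier in 31, leaves it about the same in 37 and raises it in 32: this step is one of the 31 with the lower barrier; in SMD acetonitrile lowers this step's barrier.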